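Bonds to make and break, read off the drawing `C=CC[N:5]=[N+:7]=[N-:6].FC(F)(F)C[C:1]#[CH:8]>>C=CC[n:5]1[n:7][n:6][cH:8][c:1]1CC(F)(F)F`: N5-C1 and N6-C8 form, and no atom loses a partner. The step drawn here, read from left to right, is a 1,3-dipolar cycloaddition of an azide to an alkyne. The azide `C=CC[N:5]=[N+:7]=[N-:6]` is a chain of three nitrogens: N5 carries the allyl group through its methylene carbon, N7 in the middle has the formal plus charge, and N6 at the end has the formal minus charge. The alkyne `[CH:8]#[C:1]CC(F)(F)F` has its triple bond between C1 and C8. C8 is the terminal carbon and bears one hydrogen. C1 bears a methylene group, and that methylene carries the trifluoromethyl group. In the product `C=CC[n:5]1[n:7][n:6][cH:8][c:1]1CC(F)(F)F` the five atoms make a five-membered ring of N5, N7, N6, C8 and C1, with the allyl group on N5 next to the trifluoroethyl side chain on C1. C1-C8, drawn triple in the alkyne, and N7-N6, drawn double in the azide, both stand in that ring as ring bonds. The ring as drawn has no formal charges. The level is B3LYP-D3(BJ)/def2-SVP throughout, and the kind of energy is electronic; no structure was relaxed in a solvent model: each such model acts on the gas-phase geometries as they are; a barrier is counted from the separated molecules. This step has a barrier of 14.0 kcal/mol in a conductor-like polarizable continuum model of acetonitrile and one of 12.7 kcal/mol in the SMD (solvation model based on density) continuum model of acetonitrile, and the shift is -1.3 kcal/mol. Looking at all 465 counted steps of this class, the same change of model shifts the barrier by -1.1 kcal/mol in the median, and by -1.3 kcal/mol to -0.8 kcal/mol in eight of ten; this step is one of the counted; it lies at the lower edge of that span. If a further step of this class is in question, the estimate of the barrier in the SMD model of acetonitrile is the value in the conductor-like model of acetonitrile less 1.1 kcal/mol, plus or minus 0.3 kcal/mol, the farthest that the span runs from its median; that margin is on the change of model alone. On the present step 14.0 kcal/mol less 1.1 kcal/mol comes out at 12.9 kcal/mol; the barrier computed in the SMD model of acetonitrile is 12.7 kcal/mol, and that leaves 0.2 kcal/mol, inside the margin; the barrier in the conductor-like model of acetonitrile, left as it is, lies 1.3 kcal/mol from the value computed in the SMD model of acetonitrile.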